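The forecaster saw the two drawn structures, the list of bonds that change, the level of theory and the medium; it saw no energy, no length and no bond order from the calculation. The open-chain reactant `[CH2:8]=[CH:9]/[C:6](C)=[C:1](/C)N` carries a chain of four carbon atoms, C1, C6, C9 and C8. C1 bears a methyl group and an amino group, C6 bears a methyl group, C9 bears one hydrogen, and C8 is a methylene end. In the product `C[C:6]1=[CH:9][CH2:8][C@@:1]1(C)N` these four atoms make up a ring of four. The bond C1-C8 forms. C1-C6 drops to a single bond, C6-C9 rises to a double bond, and C9-C8 drops to a single bond. In the product C1 is a saturated carbon with four different neighbours.

From these structures the forecaster reasoned that the two ends of the chain would rotate toward one another while the two double bonds give way to one. The forecaster judged that the closure should cost energy, since a small ring and one new single bond would be bought with a conjugated pair of double bonds. It reasoned that the transition state should therefore lie past the midpoint of the path, and that the climb should be a high one. The forecaster argued that the amino group on C1 would stabilise the open chain above all, since it would end on a saturated carbon and leave the conjugated system. In the forecaster's view this should add to the forward climb. The forecaster thought that the unsubstituted methylene end would offer no relief. For the new bond, the forecaster pictured the two ends as already drawn close together at the saddle point, and it expected them to stand still beyond the length of a normal single bond.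

Now the geometry of the calculation. The reacting atoms form a ring of four atoms at the saddle point, and the path has a single stage. The calculation gives C1-C8 at 2.27 Å at the transition state, and the motion across the saddle point belongs to a single imaginary frequency of 543i cm-1. Once the ring is closed, the calculation gives C1-C8 at 1.59 Å at the product end of the path. How far the bonds have changed is a matter of bond orders: by bond order is meant the Wiberg bond order in the IAO basis, by charge the IAO charge, at B3LYP-D3(BJ)/def2-SVP. For the new bond the calculation gives a bond order of 0.49 for C1-C8 at the transition state, and C1-C8 has made 48% of its change in bond order. Along the old chain it gives a bond order of 1.20 for C1-C6, a bond order of 1.58 for C6-C9 and a bond order of 1.35 for C9-C8.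

The question of height needs a convention: unless something else is named, an energy here is an electronic energy at ωB97M-V/def2-TZVP on geometries from B3LYP-D3(BJ)/def2-SVP in the gas phase, and a barrier is counted from the minimum at the reactant end of the path. The calculation gives a 47.0 kcal/mol barrier in electronic energy above the minimum at the reactant end of the path at ωB97M-V/def2-TZVP//B3LYP-D3(BJ)/def2-SVP in the gas phase. For the closure as a whole it gives a reaction energy of 5.2 kcal/mol in electronic energy between the minima at the two ends of the path at ωB97M-V/def2-TZVP//B3LYP-D3(BJ)/def2-SVP in the gas phase.

The verdicts go item by item. On the height of the climb: the blind forecast of 43.0 kcal/mol for the barrier in electronic energy above the minimum at the reactant end of the path at ωB97M-V/def2-TZVP//B3LYP-D3(BJ)/def2-SVP in the gas phase came out 4.0 kcal/mol too low. On the new bond: the blind forecast of 2.15 Å for C1-C8 at the transition state came out 0.12 Å too short, which counts as a hit. On the place of the saddle point along the path: the blind forecast that the transition state would be late does not hold: this is a central transition state.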